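Start with the drawing, and ask what sits on each reacting atom: `C[C:1](C)=[N+:9]=[N-:6].Clc1ccc(C[C:8]#[CH:4])cc1>>C[C:1]1(C)[N:9]=[N:6][C:8](Cc2ccc(Cl)cc2)=[CH:4]1`. Two methyl groups sit on C1, the carbon end of the diazo compound `C[C:1](C)=[N+:9]=[N-:6]`, and N6 is its terminal nitrogen. On the alkyne, C4 carries a hydrogen, and C8 carries a methylene group with a 4-chlorophenyl ring on it. Which bonds must form? C1-C4 and N6-C8, and the product ring has five atoms. C1-N9 drops to a single bond, and C4-C8 drops from a triple to a double bond.

What changes in the second member? Only the ring: its alkyne is `[CH:4]#[C:8]Cc1c(F)c(F)c(F)c(F)c1F`, where five fluorines take the places of the chlorine and the four ring hydrogens. Does that change touch a reacting atom? No. You can see that the methylene carbon stands between the ring and C8.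

So what would you expect from the structures alone? The forecaster reasoned that the saturated methylene would confine the ring's influence to induction. It reasoned that the pentafluorophenyl ring would withdraw electrons much more strongly than the 4-chlorophenyl ring. The forecaster expected this withdrawal to lower the empty orbitals of the alkyne. The forecaster pictured the diazo compound as a nucleophilic dipole with a high-lying filled orbital. The forecaster concluded that the pentafluorophenyl member should have the lower barrier. It expected the methylene to limit the gap.

Here the level is ωB97M-V/def2-TZVP//B3LYP-D3(BJ)/def2-SVP in the gas phase, energies are told in electronic energy and a barrier is measured from the separated molecules, save where something else is named. The direction: the blind forecast that the pentafluorophenyl member would have the lower barrier holds: the barrier in electronic energy above the separated molecules at ωB97M-V/def2-TZVP//B3LYP-D3(BJ)/def2-SVP in the gas phase for the pentafluorophenyl member, 10.5 kcal/mol, is lower than that for the 4-chlorophenyl member, 12.0 kcal/mol. As for the size of the gap, the blind forecast of 1.3 kcal/mol for the gap by which the pentafluorophenyl member would lie below the other, both barriers taken in electronic energy above the separated molecules at ωB97M-V/def2-TZVP//B3LYP-D3(BJ)/def2-SVP in the gas phase, came out 0.2 kcal/mol too small, which counts as a hit. In the calculation, the barrier in electronic energy above the separated molecules at ωB97M-V/def2-TZVP//B3LYP-D3(BJ)/def2-SVP in the gas phase of the 4-chlorophenyl member lies 1.5 kcal/mol above that of the pentafluorophenyl member.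

Now open up the two transition states. The arm with the ring stands on C8. The bond to ask about is therefore N6-C8, and then C1-C4. You need one convention for this: the bond orders are of Wiberg's kind, in the IAO basis, at B3LYP-D3(BJ)/def2-SVP. What do you find when you lay the two optimised structures over each other on these points? The two members are about the same in the C1-C4 distance, the N6-C8 distance, the mean share of their change in bond order that the two forming bonds have made and the synchronicity, all at the transition state. And where on the path do they stand? The transition state is early in both members.

Where does the step end for each member? The reaction energy in electronic energy between the separate, relaxed molecules of the two sides at ωB97M-V/def2-TZVP//B3LYP-D3(BJ)/def2-SVP in the gas phase for the pentafluorophenyl member, -62.1 kcal/mol, is lower than that for the 4-chlorophenyl member, -60.9 kcal/mol.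

One last question for you: what does the geometry's own level give for the two barriers? The barrier in electronic energy above the separated molecules at B3LYP-D3(BJ)/def2-SVP in the gas phase for the 4-chlorophenyl member, 9.0 kcal/mol, is higher than that for the pentafluorophenyl member, 7.6 kcal/mol.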